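Student: Here is a bridged ring compound with a trifluoromethyl group: what does it break into, which bonds change, and how high is the barrier in each setting you computed?

Tutor: Start with the drawing, `FC(F)(F)[C:2]1=[CH:9][C@H:6]2O[C@@H:7]1[CH:5]=[CH:1]2`. The trifluoromethyl group stands on C2, and C2 carries a double bond to C9, which bears a hydrogen. Next to C2 is the bridgehead C7, and next to C9 is the bridgehead C6. An oxygen bridges C6 and C7, and each of these two carbons bears a hydrogen. The second double bond lies between C5 and C1, each with its hydrogen; C5 is bonded to C7 and C1 to C6. The six ring carbons make one ring, and the oxygen bridge across it closes two five-membered rings. So the trifluoromethyl group stands on one of the two carbon-carbon double bonds, and the other carries only hydrogens.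

Now the reaction as drawn: `FC(F)(F)[C:2]1=[CH:9][C@H:6]2O[C@@H:7]1[CH:5]=[CH:1]2>>FC(F)(F)[c:2]1[cH:9][cH:6]o[cH:7]1.[CH:1]#[CH:5]`. The right side holds a furan ring with the trifluoromethyl group and a molecule of acetylene. Read the atoms across the arrow. C1 and C5 end up in acetylene, so their links to the bridgeheads are gone: C6-C1 breaks and C7-C5 breaks. Those are the two bonds that break, and no new bond forms. C5-C1 rises to a triple bond. Among the remaining carbons, C6-C9 rises to a double bond, C2-C7 rises to a double bond, and C9-C2 drops to a single bond. The oxygen stays bonded to C6 and C7, and with C9 and C2 these atoms make up the furan ring. The trifluoromethyl group stays on C2, now a ring carbon of the furan next to C7 and C9.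

How high, then, is the saddle point of this step?

No structure was relaxed in a solvent: each number there rests on single points at the gas-phase geometries and is set against the gas phase; energies are electronic, at B3LYP-D3(BJ)/def2-SVP, the barrier counted from the minimum at the reactant end of the path; 0.5 kcal/mol or less counts as about the same. That saddle point joins the bridged reactant `FC(F)(F)[C:2]1=[CH:9][C@@H:6]2[CH:1]=[CH:5][C@H:7]1O2` to the furan `FC(F)(F)[c:2]1[cH:9][cH:6]o[cH:7]1` and acetylene `[CH:1]#[CH:5]`. The calculation gives this step a barrier of 36.7 kcal/mol in the gas phase. In acetonitrile the conductor-like model raises the barrier by 0.1 kcal/mol and SMD raises it by 1.2 kcal/mol: the first counts as about the same as in the gas phase. In toluene the conductor-like model leaves the barrier unchanged to the tenth of a kcal/mol and SMD raises it by 1.5 kcal/mol: the first counts as about the same as in the gas phase. Acetonitrile and toluene leave the barrier about where the other does, 0.1 kcal/mol apart, both in the conductor-like model. By charge is meant the IAO charge. The labelled atoms are the carbons C1, C2, C5, C6, C7 and C9, the ring carbons as drawn, and the bonds that change at them are C6-C1 and C7-C5, which break, and C6-C9, C2-C7, C5-C1 and C9-C2, whose orders change. The labelled atoms bear about as much charge, whatever its sign, at the transition state as at the reactant end of the path. Take 100 steps computed alike whose labelled atoms bear about as much charge, signs aside, at the transition state: acetonitrile in the conductor-like model lowers the barrier in 51 of them, leaves it about the same in 33 and raises it in 16; this step is among the 33 with about the same barrier; in SMD acetonitrile raises this step's barrier.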